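Look first at the groups next to the metal, and keep this step in front of you: `[CoH:3]<-1(<-[CH:5](C[C@@H](C(=O)OC(C)C)CCC)=[CH2:1]1)(<-[P:4](C)(c1ccccc1)C)(<-[C-]#[O+])<-[C-]#[O+]>>[Co:3](<-[P:4](C)(c1ccccc1)C)(<-[C-]#[O+])(<-[C-]#[O+])[C@@H:5](C[C@@H](C(OC(C)C)=O)CCC)[CH3:1]`. At the start Co3 bears dimethylphenylphosphine and two carbon monoxide ligands, and it also carries the hydride H3 and the alkene C5-C1, whose C5 bears a chain with an isopropyl ester and a propyl group. What kind of step is this? The change drawn is an insertion of an alkene into a cobalt-hydrogen bond that gives the branched alkyl. C1-H3 forms, and Co3-H3 and Co3-C1 pass into an agostic contact. Behind the energies and structures stands OrbMol v2, a neural network potential; OrbMol v2 aims to copy ωB97M-V/def2-TZVPD, and a small network trained at that level on similar steps corrected geometries and energies alike. At the start the alkene is already lined up with the bond from Co3 to H3. On Co3, P4 starts opposite H3, and at the end it stands beside H3. At the end H3 and C1 are held by Co3 in an agostic contact, which the drawing omits.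

The forecaster had the structures, the type of step, the method and a remark on the start, but no number. The forecaster read the start as a saturated cobalt hydride holding its alkene side-on, and it judged that insertion left an electron-poor alkyl at a cost in energy. It reasoned that a carbon-hydrogen bond of the new methyl group leaned toward the vacant site and paid part of that cost back, helped by the new bonds at C1 and C5, and it expected a mildly uphill step. It judged that the carbon monoxide ligands kept the hydride mobile and that the donating phosphine loosened the cobalt-hydrogen bond, while the alkene needed little reorganisation. It expected some crowding from the ester-bearing chain near the phosphine and the carbonyls, and it counted this as a slight addition to a small barrier. For the saddle point the forecaster pictured a tight ring of atoms with H3 still near the metal, and it reasoned that the cobalt-hydrogen bond stretched only modestly, that the forming bond to C1 stayed long, and that the agostic contact tightened it only later.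

What did the calculation give? Barriers are counted from the starting form, in gas-phase electronic energy. The step has a 2.5 kcal/mol barrier. A single initial conformer underlies the barrier. The profile also gives 4.1 kcal/mol for the reverse step, and the step ends 1.6 kcal/mol below its start. In one direction, forward or back, the barrier lies near the error of the method. How did the forecast fare on energy? The forecast of 9.0 kcal/mol for the barrier turned out 6.5 kcal/mol too high. On the end minus the start the forecaster gave 3.0 kcal/mol, which is 4.6 kcal/mol too high.

How far has the hydrogen travelled? C1-H3 is 1.60 Å at the saddle point and 1.16 Å after the step. On C1-H3 in the transition state the forecaster named 1.70 Å, which is 0.10 Å too long. And what happens to the bond it leaves? Co3-H3 is 1.47 Å before the step, 1.50 Å in the transition state and 1.76 Å after the step. The guess of 1.54 Å for Co3-H3 at the transition state ended up 0.04 Å too long. What do the carbons do? C5-C1 goes from 1.36 Å before the step to 1.40 Å in the transition state and to 1.50 Å after the step, and Co3-C5 runs from 2.08 Å in the transition state to 1.96 Å after the step. Co3-C1 comes to 2.12 Å at the saddle point, against 2.20 Å before the step and 2.21 Å after the step. What about the phosphine and the angle at the metal? Co3-P4 passes from 2.20 Å through 2.18 Å at the transition state to 2.16 Å, and the angle C5-Co3-H3 measures 88° at the saddle.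

What should you keep in mind when you use these figures? Zero-point energy is left out of the electronic energies, and a hydrogen moves in this step. The complex was computed as a singlet at all three points, and one arrangement of the ligands was computed. No other reactive group of the molecule was examined. Only this step of the cycle was computed. The drawing fixed which carbon ends on cobalt, and the calculation did not choose it.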